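`CC(C)(C)O[C:7]1=[C:2](C)[CH2:8][N:6]=[N:5][CH2:9]1>>CC(C)(C)O[C:7]([C:2](C)=[CH2:8])=[CH2:9].[N:5]#[N:6]`

`C[C:2]1=[C:7](F)[CH2:9][N:5]=[N:6][CH2:8]1>>C[C:2]([C:7](F)=[CH2:9])=[CH2:8].[N:5]#[N:6]`

The two reactions drawn here belong to one class: read from left to right, each is a retro-Diels-Alder loss of dinitrogen from a 3,6-dihydropyridazine to a diene.

One change separates the two structures: C7 carries a tert-butoxy group, bonded through its oxygen, in the tert-butoxy member and a fluorine atom in the fluoro member. Everything else in the drawings is shared. Each reactant is a six-membered ring of four carbons and two adjacent nitrogens. Going round, the ring runs C7, C2, C8, N6, N5, C9 and back to C7, with double bonds at C7-C2 and N6-N5. C2 bears a methyl group, and C8 and C9 are methylene carbons.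

Two bonds break, C9-N5 and C8-N6, and no bond forms between atoms that were unbonded. The remaining changes are in bond order as drawn: C9-C7 rises to a double bond, C2-C8 rises to a double bond, C7-C2 drops to a single bond, and N6-N5 rises to a triple bond.

C7 is an end of neither breaking bond. It stands next to C9, an end of C9-N5, and two bonds away from C8, an end of C8-N6.

The products are dinitrogen, made of N5 and N6, and an open-chain diene with methylene ends at C8 and C9, the varied group on C7 and the methyl group on C2.

No structure is optimised anew for the other kind of energy: geometries and harmonic frequencies are those of B3LYP-D3(BJ)/def2-SVP; no lower barrier is named where the two lie within 1.0 kcal/mol; the two barriers have the same kind of zero: the reactant at its lowest located minimum; the level and the medium stay the same throughout: B3LYP-D3(BJ)/def2-SVP, in the gas phase; the free energies are for 298.15 K, each molecule taken as an ideal gas at 1 atm.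

In electronic energy the barrier is 11.1 kcal/mol for the tert-butoxy member and 10.7 kcal/mol for the fluoro member; with 0.4 kcal/mol between the two, the barriers are too close to call.

The barriers in free energy are 9.5 kcal/mol for the tert-butoxy member and 8.1 kcal/mol for the fluoro member; the gap is 1.4 kcal/mol, and the lower barrier is the fluoro member's.

The tert-butoxy member's barrier moves by -1.6 kcal/mol from electronic energy to free energy, the fluoro member's by -2.6 kcal/mol; the gap, the fluoro member's barrier less the tert-butoxy member's, goes from -0.4 kcal/mol to -1.4 kcal/mol: a move of 1.0 kcal/mol.

Among 315 counted pairs that 253 reactions of the class form, the median size of a barrier's move is 1.8 kcal/mol, that of a gap's move 0.4 kcal/mol; 0.7 kcal/mol or less is the move of eight gaps in ten; of the 144 pairs whose gap is called in electronic energy, the order in free energy is the same in 120, the reverse in none and too close to call in 24; this pair is one of those counted.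

Where a further pair of the class comes in, take the gap in electronic energy as the estimate of the gap in free energy, usually to within 0.7 kcal/mol; against a gap's 0.4 kcal/mol, a barrier's own median move is 1.8 kcal/mol: twice as much or more; what is counted is what the change of the kind of energy does to a pair's gap, not the error of the harmonic treatment.

This pair's gap moves by 1.0 kcal/mol, beyond the allowance of 0.7 kcal/mol; in electronic energy the two are too close to call; in free energy the fluoro member has the lower barrier.

How often such an estimate holds was counted on some computed cases of the class; for further cases it may hold less often.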